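Student: How high is the barrier when `C/[CH:4]=[C:5](/C)N` and `C[CH2:9][O:7]C` join to give `CCC(C)C(C)(N)OC`, and what does the saddle point look like?

Tutor: Let me begin with what a forecaster thought who had the drawings alone. On seeing the structures, the forecaster pictured the carbon-carbon double bond of the amine partner inserting into a carbon-oxygen bond of the ether. The forecaster reasoned that the amino group on C5 would push nucleophilic character onto C4. It reasoned also that C5 would be the place best able to carry a developing positive charge as O7 comes near. Against that help, the forecaster argued that an alkoxy oxygen should be a very poor leaving group from a saturated carbon with nothing to assist it. It thought that the four-membered arrangement of the reacting atoms would keep the partial bonds from an ideal geometry. The forecaster concluded that the barrier should be impractical, and it expected the amino group's donation to keep that barrier from being higher. For the geometry, the forecaster expected C9-O7 to be stretched without being broken, and it expected the new contact C9-C4 to be somewhat longer than that. The forecaster judged that both partial bonds would lie near the middle between their reactant and product values, so it guessed a central transition state.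

Before the numbers, read the drawings yourself: `C/[CH:4]=[C:5](/C)N.C[O:7][CH2:9]C>>C[O:7][C:5](C)(N)[CH:4](C)[CH2:9]C`. C9-C4 forms and O7-C5 forms, while C9-O7 breaks. C5-C4 is drawn double in the reactant and drops to a single bond in the product. The reacting atoms C4, C5, O7 and C9 make a ring of four at the saddle point.

The RGD1 data set reports no path followed from this saddle point at a DFT level; it assigned the saddle point to this reaction with a trained classifier. The saddle point and the energies are the set's: electronic energies at B3LYP-D3/TZVP in the gas phase, each side as the set optimised it, each molecule on its own. Ours, at B3LYP-D3(BJ)/def2-SVP on the set's geometries, are the bond orders (Wiberg, IAO basis) and the IAO charges.

Take the geometry of that ring bond by bond. The new carbon-carbon contact appears as C9-C4 measuring 2.26 Å at the transition state. Here the forecast of 2.15 Å for C9-C4 is 0.11 Å shorter than the calculated value and counts as a hit. The ether bond that is given up appears as C9-O7 measuring 2.15 Å. For this bond, the forecast of 2.05 Å for C9-O7 is 0.10 Å shorter than the calculated value and counts as a hit. The remaining contact of the ring is O7-C5 measuring 2.27 Å.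

Lengths tell you where the atoms stand; the bond orders tell you what share of each change is made. On the carbon-carbon bond, C9-C4 has made 43% of its change in bond order, and on the ether bond, C9-O7 has made 61% of its change in bond order. For the new carbon-oxygen bond, O7-C5 has made 20% of its change in bond order. Averaged, the three forming and breaking bonds have made 41% of their change in bond order on average. On the look of the saddle point as a whole, the blind forecast that the transition state would be central holds: the saddle point is central.

Now your first question, the energies. The product side stands at a reaction energy of -18.4 kcal/mol. For the way back there is a 94.6 kcal/mol reverse barrier above the product. In the forward direction the calculation finds a 76.2 kcal/mol barrier above the separate reactants. Set against that number, the blind forecast of 50.0 kcal/mol for the barrier lies 26.2 kcal/mol under the calculated value. A second calculation, at the more reliable ωB97M-V/def2-TZVP//B3LYP-D3(BJ)/def2-SVP and with each molecule at its lowest located minimum, gives this step a forward barrier of 83.6 kcal/mol.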